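`[Pd+:1]([c:5]1cccc(Nc2ncc3ccccc3n2)c1)(<-[P:4](C1CCCCC1)(C1CCCCC1)C1CCCCC1)<-[OH:3][B-:2](O)(O)[c:6]1cccs1`

On both sides of the step the aryl ring stays on Pd1 through C5, and the quinazoline on its amino bridge sits unchanged at the meta position.

The step reads as follows. `[Pd+:1]([c:5]1cccc(Nc2ncc3ccccc3n2)c1)(<-[P:4](C1CCCCC1)(C1CCCCC1)C1CCCCC1)<-[OH:3][B-:2](O)(O)[c:6]1cccs1>>[Pd:1]([c:5]1cccc(Nc2ncc3ccccc3n2)c1)(<-[P:4](C1CCCCC1)(C1CCCCC1)C1CCCCC1)([c:6]1cccs1)<-[OH:3][B:2](O)O`

The step is the transmetalation of an aryl boronate to palladium. Only this step of the coupling was computed, starting from the bound boronate. Pd1 carries tricyclohexylphosphine through P4. In the starting form Pd1 also holds O3, a hydroxyl oxygen of the boronate, while B2 carries further hydroxyl groups and the thienyl ring through C6. One bond is made, Pd1-C6, and one is lost, C6-B2.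

The forecaster, given the drawing alone, saw palladium as a cation with an open site opposite the phosphine, tied to the negative boron through the bridging O3, and judged that such a charge-separated pair is poorly stabilised in the gas phase, so that neutralising it should release considerable energy. It took the electron-rich thienyl ring to have a nucleophilic ipso carbon in C6, which should slide across the ring of Pd1, O3, B2 and C6, its pi system donating to palladium before the bond to boron had fully weakened. With no ligand to leave and the phosphine already placed opposite the incoming carbon, it foresaw little reorganisation, yet it allowed that a contact between ring and metal might stabilise the start and that the strained ring would cost energy, and it settled on a modest barrier. For the saddle point it pictured C6 bridging, its bond to palladium a little longer than a finished one and its bond to boron stretched, in an early, associative passage. For the end it drew a neutral square-planar diorganopalladium species with boric acid weakly held through O3, that oxygen lying opposite the strongly donating C5. The gain from neutralisation and the new bond to palladium led it to call the step clearly downhill.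

Barriers are gas-phase electronic energies above the starting form; a free energy is named as such. The neural network potential OrbMol v2 was trained to reproduce ωB97M-V/def2-TZVPD; only one starting conformer was followed. The path crosses a saddle point 9.7 kcal/mol above the start in electronic energy and costs 9.3 kcal/mol as a free energy of activation (298 K, low modes after Grimme). The forecast of 12.0 kcal/mol for the barrier was 2.3 kcal/mol too high. The end lies 4.9 kcal/mol below the start in electronic energy. In free energy the end lies at -5.7 kcal/mol against the start. The guess for end minus start, -18.0 kcal/mol, lay 13.1 kcal/mol too low. The final form faces 14.6 kcal/mol in electronic energy for the reverse step.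

At the top of the barrier C6 stands opposite P4, and O3 opposite C5. Pd1-C6 moves from 2.35 Å through 2.14 Å at the top of the barrier to 2.04 Å. For the forming bond at the saddle point the guess was 2.22 Å, 0.08 Å too long. In the starting form C6-B2 is 1.66 Å, at the top of the barrier 2.03 Å. On the breaking bond at the saddle point the forecaster said 1.85 Å, which is 0.18 Å too short. The angle C6-Pd1-O3 moves from 68° through 78° at the top of the barrier to 87°. The sum of the three oxygen-boron-oxygen angles at B2 moves from 330° through 344° at the top of the barrier to 360°. At the top of the barrier Pd1-P4 comes to 2.33 Å; it is 2.29 Å in the starting form and 2.40 Å in the final form. Pd1-C5 reads 1.98 Å at the top of the barrier, against 1.97 Å in the starting form and 1.97 Å in the final form. At the top of the barrier the angle C5-Pd1-O3 comes to 170°; it is 173° in the starting form and 173° in the final form.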